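Student: Can you take me through these two reactions, from what is drawn to what the calculation finds?

Tutor: `C[CH:7](C)C` and `N[C:5](=[C:15]=[NH:9])[CH:1]=[O:4]` are the two starting molecules of the first reaction, and `N=[C:12](N)[NH2:11]` and `C[C:14](C)=[NH:8]` are the two starting molecules of the second reaction. Let us go through them slowly, one molecule at a time, and say only what the drawings show. The left-hand molecule of the opening pair is isobutane, a saturated hydrocarbon of four carbon atoms. Its tertiary carbon C7 carries three methyl groups and the hydrogen H7, and H7, called after its carbon, is the one hydrogen that we name in the whole reaction. Its partner is a ketenimine: C5, C15 and N9 stand in a chain joined by two double bonds in a row. C15 stands between C5 and N9 and carries nothing else, while N9 at the end of the chain carries one hydrogen. C5 carries two groups: an amino group and a formyl group. The carbon of the formyl group is C1, which bears one hydrogen and a double bond to the oxygen O4. Read along the whole chain from the oxygen and the drawn bonds run double, single, double, double: O4 to C1, C1 to C5, C5 to C15, C15 to N9.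

The first reaction ends as one molecule, `[H]/[N:9]=[C:15](\[C:5](N)=[CH:1]/[OH:4])[C:7](C)(C)C`. C7-C15 forms, and that new bond joins the two partners, with the old isobutane now a tert-butyl group on C15. C7-H7 breaks and O4-H7 forms, so the hydrogen H7 has passed from carbon to oxygen. Along the chain the drawn bonds change too. C1-O4 drops to a single bond, C5-C1 rises to a double bond and C15-C5 drops to a single bond. The aldehyde is gone. In its place stands an enol, with the new hydroxy group on C1 and the amino group, untouched, on C5 at the other end of the double bond. The product drawing shows an imine at C15, with N9 bearing its hydrogen. At the transition state six of the seven named atoms form a ring: C7, C15, C5, C1, O4 and H7. N9 stands outside that ring.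

Turn now to the second reaction. Its left-hand molecule is guanidine, whose carbon C12 bears three nitrogens. One of them is an imine nitrogen with one hydrogen; the other two are amino groups, and one of these is labelled N11. Its partner is the imine of acetone: C14 bears two methyl groups and a double bond to N8, and N8 carries one hydrogen. Here too one molecule comes out, `[H]/N=[C:12](/N)[NH:8][C:14](C)(C)[NH2:11]`. Follow N11 along the arrow. C12-N11 breaks and C14-N11 forms, so the amino group has passed from C12 to C14. Then follow N8. N8-C12 forms and C14-N8 drops to a single bond, so N8 now links the two carbons. In the product C14 is a saturated carbon with two methyl groups and the two nitrogens N8 and N11. C12 has three nitrogens again, the imine nitrogen, the unlabelled amino group and N8, so a guanidine stands there once again. Hydrogens stay where they are: N11 has two on both sides of the arrow, and N8 has one. At the transition state the reacting atoms N11, C12, N8 and C14 form a ring of four atoms.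

Now compare the two reactions. In each, two bonds form and one breaks. In each, both new bonds run from an atom of one partner to an atom of the other, and the bond that breaks lies inside one partner. The kinds of bond are another matter: the first reaction makes one carbon-carbon bond and one oxygen-hydrogen bond and breaks a carbon-hydrogen bond, while the second reaction makes two carbon-nitrogen bonds and breaks a carbon-nitrogen bond. Three further bonds change their drawn order in the first reaction, and one in the second reaction. The ring of six atoms holds a hydrogen, and the ring of four atoms holds heavy atoms alone. The first reaction counts ten heavy atoms and the second reaction eight. None of the drawn molecules in either reaction contains a ring. On the left of the arrows, the bonds to hydrogen count ten in isobutane and four in the ketenimine, then five in guanidine and seven in the imine of acetone. Hold the two drawings next to each other and one or more of the bonds that form or break in the first reaction end at a hydrogen atom, in the second reaction none does; both start from two molecules and end as one; the two are paired because their electronic barriers lie within 5.0 kcal/mol, their heavy atoms within three, they share no molecule and are not of one class.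

All barriers here stand at ωB97M-V/def2-TZVP on geometries from B3LYP-D3(BJ)/def2-SVP in the gas phase; each barrier is counted from the separated molecules. Temperature 298.15 K; zero-point and thermal terms from a frequency calculation at B3LYP-D3(BJ)/def2-SVP. For the first reaction, in kcal/mol: 53.8 in electronic energy, 51.7 with zero-point energy, 51.2 as an enthalpy, 63.7 as a free energy (harmonic, 1 atm), 62.4 as a free energy (low modes after Grimme, 1 M). From electronic energy to free energy, the second reaction's barrier in kcal/mol reads 52.4 (electronic energy), 53.6 (zero-point energy added), 52.5 (enthalpy), 66.9 (free energy, harmonic, 1 atm), 65.2 (free energy, low modes after Grimme, 1 M).

Each arrow in the two drawings takes two separate molecules to a single one. At 298.15 K a move of the standard state from 1 atm to 1 M takes 1.9 kcal/mol (RT ln 24.46) off both free-energy barriers: two molecules become one saddle point in each reaction. The low modes' treatment after Grimme moves the first reaction's barrier by about +0.7 and the second's by about +0.2 kcal/mol in the last step, apart from the standard state.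

In electronic energy the first reaction's barrier is the higher by 1.4 kcal/mol; in free energy (low modes after Grimme, 1 M) the second reaction's is, by 2.8 kcal/mol: the order has turned round. Zero-point energy gives -3.3, the step to enthalpy +0.6, the step to free energy -1.9 and the last step +0.4 kcal/mol to the first reaction's barrier less the second's: in sum -4.2 kcal/mol, from +1.4 kcal/mol in electronic energy to -2.8 kcal/mol in free energy (low modes after Grimme, 1 M); a plus raises the first reaction's barrier against the second's. The largest of the four parts is that of zero-point energy; among pairs of this kind (a hydrogen at the changing bonds in one reaction alone; both from two molecules to one) drawn as this one is, computed alike, in which one step leads at all, it is that step in 57 of every 100; zero-point energy and the step to enthalpy pull against each other. Zero-point energy shifts the first reaction's barrier by -2.1 and the second reaction's by +1.2 kcal/mol; 3.3 kcal/mol lies between the two steps, and the lower one is the first reaction's.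

The bond C7-H7 sits in the isobutane partner, between the tertiary carbon C7 and the hydrogen H7 that O4 takes up. In the calculation, above 2,500 cm-1 the first reaction has fourteen modes in the two separate molecules and thirteen at the saddle point, the second twelve and twelve; in both the first count equals the number of bonds to hydrogen atoms; the first reaction has one such mode fewer at its saddle point and one bond to hydrogen that breaks, C7-H7; the second reaction has none fewer and none that breaks. With the bonds to hydrogen of both drawings on one side and everything else on the other, of the two zero-point steps the modes above 2,500 cm-1 give -4.1 in the first reaction and -0.4 kcal/mol in the second, 3.7 kcal/mol apart, the lower in the first reaction; all other modes together give +2.0 in the first and +1.6 kcal/mol in the second. For our pair of reactions, as in 67 of 100 pairs of this kind, the reaction with a hydrogen among the atoms whose bonds form or break has the lower zero-point step; this share is counted over all pairs of the kind, and asks only which zero-point step is the lower. Stretches of bonds to hydrogen make up the modes above 2,500 cm-1; the first reaction's saddle point has one such stretch fewer than the two separate molecules, that of the bond to hydrogen that breaks, and that stretch's zero-point energy comes off the barrier; all other modes together take back 0.4 kcal/mol of the 3.7 kcal/mol that the modes above 2,500 cm-1 put between the two zero-point steps.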